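`C[C:8]1=[C:2](O)C[N:6]=[C:1]1N`

What does an amino group on C1 do to a ring closure that joins C2 to N6?

I start from the structures. The amino member is `C[C:8]1=[C:2](O)C[N:6]=[C:1]1N`. The hydrogen member is `C[C:8]1=[C:2](O)C[N:6]=[CH:1]1`. Each is a five-membered ring as drawn. Each carries a methyl group on C8 and a hydroxyl group on C2. The only thing I change is the group on C1.

Where does C1 sit? It is doubly bonded to N6 and singly bonded to C8. I write out the amino reaction to see what must happen: `C[C:8]1=[C:2](O)C[N:6]=[C:1]1N>>C[C:8]1=[C:1](N)[N:6]2C[C:2]21O`. One bond forms, C2-N6. C2-C8 drops to a single bond. C1-C8 rises to a double bond. C1-N6 drops to a single bond. C1 itself takes no part in the new bond. It is the neighbour of N6, the atom that does. In the product N6 and C2 share a three-membered ring with the methylene carbon between them.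

My questions are now set. How high is the barrier in each member? What charge sits on C2 and on N6 at the saddle point? Where does the step end?

Before any energy I fix the convention: the level is ωB97M-V/def2-TZVP//B3LYP-D3(BJ)/def2-SVP in the gas phase and the energies are given in electronic energy, unless something else is named; a barrier is counted from the minimum at the reactant end of the path. The barrier comes next, and the calculation finds that from the hydrogen member to the amino member the barrier in electronic energy above the minimum at the reactant end of the path at ωB97M-V/def2-TZVP//B3LYP-D3(BJ)/def2-SVP in the gas phase goes down by 3.7 kcal/mol, from 70.5 kcal/mol to 66.8 kcal/mol.

Now I look at the two transition states. On their position along the path, the transition state is central in both members.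

I need charges, and bond orders are Wiberg bond orders in the IAO basis and charges are IAO charges, at B3LYP-D3(BJ)/def2-SVP. The group stands beside N6. I ask about N6 before anything else. The optimised saddle point has a charge of -0.47 e on N6 at the transition state of the amino member. Its counterpart carries a charge of -0.45 e on N6 at the transition state of the hydrogen member. The other end of the new bond is C2. There, the charge on C2 at the transition state of the hydrogen member, 0.35 e, and that at the transition state of the amino member, 0.35 e, are about the same.

Where does each step end? At the product side, the reaction energy in electronic energy between the minima at the two ends of the path at ωB97M-V/def2-TZVP//B3LYP-D3(BJ)/def2-SVP in the gas phase for the amino member, 56.6 kcal/mol, is higher than that for the hydrogen member, 53.0 kcal/mol.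

One check remains, the barriers at the level of the geometries. I take the amino member and find a 67.4 kcal/mol barrier in electronic energy above the minimum at the reactant end of the path at B3LYP-D3(BJ)/def2-SVP in the gas phase for the amino member. I take the hydrogen member and find a 71.4 kcal/mol barrier in electronic energy above the minimum at the reactant end of the path at B3LYP-D3(BJ)/def2-SVP in the gas phase for the hydrogen member.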